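`Cl[C:6]#[N+:7][N-:4]c1ccccc1.c1cc(C[C:3]#[CH:8])co1`

The ring in which the bonds change has five atoms, C6, N7, N4, C3 and C8, and two molecules supply them: `Cl[C:6]#[N+:7][N-:4]c1ccccc1.c1cc(C[C:3]#[CH:8])co1>>Cl[c:6]1[n:7][n:4](-c2ccccc2)[c:3](Cc2ccoc2)[cH:8]1`. One molecule supplies three of these atoms as an open chain. C6 carries a chlorine atom and a triple bond to N7; N7 bears a formal positive charge and a single bond to N4; N4 bears a formal negative charge and a phenyl group. The other molecule supplies the remaining two atoms as a terminal alkyne, joined by the triple bond C8-C3. C8 carries the terminal hydrogen, and C3 carries a methylene group that links it to position three of a furan ring. Two bonds form in this step, each joining an end of the chain to an end of the alkyne: C6-C8 forms at the terminal carbon, and N4-C3 forms at the substituted carbon. C6-N7 and C8-C3 are triple bonds in the reactants, and neither stands as a triple bond in the product. The product is a pyrazole, with the chlorine atom on C6, hydrogen on C8, the phenyl group on N4 and the furan-bearing methylene group on C3.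

A card (the numbers of one class's reactions, counted together) of this reaction's class rests on 31 reactions that we have computed ourselves; each is, as drawn, a 1,3-dipolar cycloaddition of a nitrile imine to an alkyne; these reactions all pair a nitrile imine with a terminal alkyne; of each the card counts the path that bonds the substituted carbon of the alkyne to the nitrogen end of the dipole; in all they have 17 to 23 non-hydrogen atoms. All energies here are electronic, at ωB97M-V/def2-TZVP//B3LYP-D3(BJ)/def2-SVP in the gas phase, and a barrier is measured from the separated molecules. The card's barriers have a median of 3.2 kcal/mol; eight of ten lie between 1.7 kcal/mol and 7.0 kcal/mol. On its own members, one left out at a time, the card's estimate errs by 2.1 kcal/mol on the mean and stays within two kcal/mol for 55% of them. The estimate for this reaction is 3.4 kcal/mol: the median of the members beside it. For this reaction the calculation gives a barrier of 3.2 kcal/mol. Of the card's barriers eight in ten fill a range, and this one lies inside it. The estimate is 0.2 kcal/mol too high; this miss is smaller than the card's mean error, 2.1 kcal/mol. At the saddle point, for C6-C8 eight of ten of the card's reactions have 2.26 Å to 2.34 Å, the card estimates 2.30 Å, and the calculation gives 2.29 Å; for N4-C3 eight of ten of the card's reactions have 2.55 Å to 2.81 Å, the card estimates 2.67 Å, and the calculation gives 2.68 Å.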